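Notes on this step, read from the drawing: in `c1(c(Oc2nc(Nc3ccc(nc3)C#N)nc3cc[nH]c32)c(cc(/[CH:4]=[CH:1]/C#N)c1)C)C.[cH:3]1[cH:6][cH:5]o[cH:9]1>>[CH:6]1[C@@H:5]2O[C@@H:9]([C@H:4]([C@@H:1]2C#N)c2cc(c(Oc3nc(nc4c3[nH]cc4)Nc3cnc(cc3)C#N)c(C)c2)C)[CH:3]=1`, C4 of the substrate carries the aryl ring and C1 carries a cyano group. That aryl ring also bears two methyl groups and an ether oxygen, which links it to a fused nitrogen ring system. In the furan, C9 and C5 sit directly on the ring oxygen, each with one hydrogen, while C3 and C6 are the two carbons between them.

Bonds to track: C4-C9 forms and C1-C5 forms. C4-C1 becomes a single bond, C9-C3 turns into a single bond, and C6-C5 falls to a single bond. C3-C6 rises to a double bond. The product carries a six-membered carbon ring bridged by the furan's oxygen.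

Read left to right, the step is a Diels-Alder reaction.

Open questions for me: the alkene carbons carry different groups, so do the two new contacts have equal length at the saddle point? How far have the old bonds changed there? Does charge move between the partners, and in which direction? Both energies and geometries rest on OrbMol v2, which is a neural network potential. The potential was trained to match ωB97M-V/def2-TZVPD. Geometries and energies both include a correction from a small network taught on related steps at the potential's target DFT level.

Lengths come up here. C1-C5 in the transition state, 2.13 Å, is longer than C4-C9, 2.09 Å. For scale, the same two contacts in the drawn product come to C4-C9 at 1.57 Å at the path's end and C1-C5 at 1.57 Å in the path's last minimum.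

Now the bonding, with a note on terms: GFN2-xTB gave the Wiberg bond orders and the charges. The new contacts show a bond order of 0.38 for C4-C9 at the saddle and a bond order of 0.35 for C1-C5. The alkene bond of the substrate has a bond order of 1.37 for C4-C1. Around the furan ring, the saddle point has a bond order of 1.30 for C9-C3, a bond order of 1.56 for C3-C6 and a bond order of 1.30 for C6-C5.

On the direction of charge, the furan has given up electron density at the transition state, and the substrate has taken up electron density at the saddle point.

How high is the climb? A note on the energies: the zero is the separate molecules, with gas-phase electronic energy. For this step the computation shows a barrier of 19.5 kcal/mol. The barrier rests on a single initial conformer.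

And the balance between the two sides? Computed, the step has an energy of reaction of -11.6 kcal/mol between the separated, relaxed molecules of both sides. The nitrile group on the alkene lies under the diene (endo), and the other approach is not told here.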